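Start with what the drawing of the 4-(methoxycarbonyl)phenyl member shows: `COC(=O)c1ccc([C@H:4]([CH:1]=[CH2:7])[S:9][C:3]#[N:6])cc1>>COC(=O)c1ccc(/[CH:4]=[CH:1]/[CH2:7][N:6]=[C:3]=[S:9])cc1`. C4 carries the sulfur S9 of the thiocyanate unit, the vinyl carbon C1 and the aromatic ring with its ester group in the para position. The cyclopentyl member is drawn as `C1CCC([C@@H:4]([CH:1]=[CH2:7])[S:9][C:3]#[N:6])C1>>C1CCC(/[CH:4]=[CH:1]/[CH2:7][N:6]=[C:3]=[S:9])C1`. Its C4 carries S9 and C1 in the same way, and a cyclopentyl ring takes the place of the aromatic one.

Which bonds must change? Reading the two ends of the arrow, N6-C7 forms and S9-C4 breaks. C4-C1 rises to a double bond, C1-C7 drops to a single bond, C3-N6 drops from a triple to a double bond, and C3-S9 rises to a double bond. The reacting atoms C4, C1, C7, N6, C3 and S9 form a ring of six atoms at the transition state. The group that was varied therefore stands directly on an atom that loses a bond, while the atoms of the new bond lie at the other side of that ring.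

This leaves three questions. How high is the barrier in each member? How far has each bond come at the saddle point? Where does the step end?

Take the barrier. The level is ωB97M-V/def2-TZVP//B3LYP-D3(BJ)/def2-SVP in the gas phase and the energies are given in electronic energy, unless something else is named; a barrier is counted from the reactant at its lowest located minimum. Set side by side, going from the cyclopentyl member to the 4-(methoxycarbonyl)phenyl member lowers the barrier in electronic energy above the reactant at its lowest located minimum at ωB97M-V/def2-TZVP//B3LYP-D3(BJ)/def2-SVP in the gas phase by 2.0 kcal/mol, from 24.8 kcal/mol to 22.8 kcal/mol.

Now for the saddle point of each member. By bond order is meant the Wiberg bond order in the IAO basis, at B3LYP-D3(BJ)/def2-SVP. The varied group stands on C4, and the bond to ask about at the outset is S9-C4. The next one is N6-C7, between the nitrogen end of the cyano group and the methylene end of the vinyl group. How far has each come, and does the group on C4 shift either of them? The two members are about the same in the mean share of their change in bond order that the two forming and breaking bonds have made, the share of its change in bond order that N6-C7 has made and the share of its change in bond order that S9-C4 has made, all at the transition state.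

Which of the two bonds has come further inside each member? Taking one member at a time, S9-C4 is further along than N6-C7 at the transition state of the cyclopentyl member, and S9-C4 is further along than N6-C7 at the transition state of the 4-(methoxycarbonyl)phenyl member.

Where along the path does the saddle point lie? The transition state is central in both members.

How evenly do the two bonds change? The synchronicity at the transition state of the 4-(methoxycarbonyl)phenyl member, 0.52, is smaller than that at the transition state of the cyclopentyl member, 0.59.

The end of the step remains. In each product C4 carries a double bond to C1, and the nitrogen N6 is bound to C7 in an isothiocyanate unit. The reaction energy in electronic energy between the reactant and the product, each at its lowest located minimum at ωB97M-V/def2-TZVP//B3LYP-D3(BJ)/def2-SVP in the gas phase for the 4-(methoxycarbonyl)phenyl member, -7.9 kcal/mol, is lower than that for the cyclopentyl member, -4.4 kcal/mol.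

A second look at the two barriers closes the comparison: the barrier in electronic energy above the reactant at its lowest located minimum at B3LYP-D3(BJ)/def2-SVP in the gas phase for the cyclopentyl member, 16.3 kcal/mol, is higher than that for the 4-(methoxycarbonyl)phenyl member, 12.1 kcal/mol.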